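`C#[C:1][C:4](C)(C)[NH:9][C:6](C)=O`

Student: How high is the barrier for this fragmentation, and how does the number depend on the level at which it is evaluated?

Tutor: Let us begin with the ring of four reacting atoms at the saddle point: C1, C4, N9 and C6. In the reactant `C#[C:1][C:4](C)(C)[NH:9][C:6](C)=O`, C4 is the carbon that carries two methyl groups, the alkynyl carbon C1 and the nitrogen N9. N9 in turn is bonded to the acetyl carbon C6. Now read the products, `C[C:4](C)=[NH:9]` and `C#[C:1][C:6](C)=O`. The alkynyl group has left C4 and sits on the acetyl carbon. In terms of bonds, C4-C1 breaks, N9-C6 breaks and C6-C1 forms, while C4-N9 rises to a double bond. Going round C1, C4, N9, C6 and back to C1 passes every one of these bonds, so the ring at the saddle point closes through the new bond.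

The saddle point and the minima on both sides of it were optimised at B3LYP-D3(BJ)/def2-SVP in the gas phase; each further level is a single point on those structures. Two questions are open. How high is the climb at the geometry's own level? What do the two other levels give for the same saddle point?

A convention comes before any energy: unless something else is named, an energy here is an electronic energy at B3LYP-D3(BJ)/def2-SVP in the gas phase, and a barrier is counted from the minimum at the reactant end of the path.

For the exchange around the ring, the calculation finds a 79.5 kcal/mol barrier in electronic energy above the minimum at the reactant end of the path at B3LYP-D3(BJ)/def2-SVP in the gas phase. The next level in the series yields an 83.2 kcal/mol barrier in electronic energy above the minimum at the reactant end of the path at M06-2X/def2-TZVP//B3LYP-D3(BJ)/def2-SVP in the gas phase. The third evaluation comes out as an 82.0 kcal/mol barrier in electronic energy above the minimum at the reactant end of the path at ωB97M-V/def2-TZVP//B3LYP-D3(BJ)/def2-SVP in the gas phase.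

The energy between the two ends of the path has a paragraph of its own. At the level of the geometry the step has a 22.8 kcal/mol reaction energy in electronic energy between the minima at the two ends of the path at B3LYP-D3(BJ)/def2-SVP in the gas phase. The second level returns a 23.9 kcal/mol reaction energy in electronic energy between the minima at the two ends of the path at M06-2X/def2-TZVP//B3LYP-D3(BJ)/def2-SVP in the gas phase, and the third a 23.0 kcal/mol reaction energy in electronic energy between the minima at the two ends of the path at ωB97M-V/def2-TZVP//B3LYP-D3(BJ)/def2-SVP in the gas phase.

Now the shifts against the geometry's own level, in the same order. In electronic energy in the gas phase, the change from B3LYP-D3(BJ)/def2-SVP to M06-2X/def2-TZVP//B3LYP-D3(BJ)/def2-SVP raises the barrier, counted from the minimum at the reactant end of the path, by 3.7 kcal/mol. In electronic energy in the gas phase, the change from B3LYP-D3(BJ)/def2-SVP to ωB97M-V/def2-TZVP//B3LYP-D3(BJ)/def2-SVP raises the barrier, counted from the minimum at the reactant end of the path, by 2.5 kcal/mol.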